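`CC/[CH:4]=[C:3](/C(=[OH+])[CH:5]=[CH2:6])C(F)(F)F`

What I read off this drawing is an ethyl group on C4, a trifluoromethyl group on C3, and a protonated ketone carbon right next to C3: `CC/[CH:4]=[C:3](/C(=[OH+])[CH:5]=[CH2:6])C(F)(F)F>>CC[C@H:4]1[CH2:6][CH+:5]C(O)=[C:3]1C(F)(F)F`. The step drawn here, read from left to right, is a Nazarov cyclisation.

The reactant is one cation. The formal plus charge is drawn on the oxygen, and that oxygen also carries a hydrogen. The carbon bonded to this oxygen has no label on the drawing, and it sits between two carbon-carbon double bonds. On one side stands a vinyl group: C5 is its inner carbon, with one hydrogen, and C6 is its methylene end, with two. On the other side stands C3, which carries no hydrogen; it is bonded to the trifluoromethyl group and the ketone carbon, and it has a double bond to C4. C4 carries one hydrogen and the ethyl group. Counting from C6 through C5, the ketone carbon and C3 to C4 gives a chain of five carbons, so a bond between the two ends of this chain closes a ring.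

That is the one bond that forms: C6-C4. Nothing breaks. C6-C5 drops to a single bond, and C3-C4 drops to a single bond.

The product is a five-membered ring made of carbon alone, closed by the new C6-C4 bond. C4 is now a stereocentre bearing a hydrogen and the ethyl group, and C6 is a ring methylene. The plus charge is drawn on C5, which still has its one hydrogen. The oxygen is a neutral hydroxyl group on the former ketone carbon, and this carbon has a double bond to C3, which still bears the trifluoromethyl group.

Both barriers count from the reactant at its lowest located minimum, at B3LYP-D3(BJ)/def2-SVP in the gas phase, with geometries and harmonic frequencies of that level; in this class one molecule passes through the saddle point. Vibrations keep half a quantum each even at absolute zero: the zero-point energy; its change on the way to the saddle point goes into the barrier. 19.3 kcal/mol in electronic energy, 18.7 kcal/mol with zero-point energy: a correction of -0.6 kcal/mol. Four in five of 133 counted reactions of the class show a correction from -1.0 kcal/mol to -0.5 kcal/mol, median -0.8 kcal/mol. What to try on a further reaction of the class: take off 0.8 kcal/mol, allow a margin of 0.3 kcal/mol; at least four cases in five stayed inside that. What the median correction gives here, 18.5 kcal/mol, misses the computed 18.7 kcal/mol by 0.2 kcal/mol: inside the margin.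

How often such an estimate holds was counted on some computed cases of the class; for further cases it may hold less often.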